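What could the forecaster see? It saw the structures, the bonds that change, the level and the medium. It saw no number of the calculation, and I begin from the same place. Here is the reaction: `c1ccc([N+:3](=[CH2:4])[O-:8])cc1.C/[CH:5]=[CH:9]/C=O>>C[C@H:5]1[O:8][N:3](c2ccccc2)[CH2:4][C@@H:9]1C=O`. As drawn, from left to right, this step is a 1,3-dipolar cycloaddition of a nitrone to an alkene. Partner A is `[CH2:4]=[N+:3]([O-:8])c1ccccc1`, which bears N3, C4 and O8, and partner B is `C/[CH:5]=[CH:9]/C=O`, which bears C5 and C9.

I read the drawing. N3 carries the phenyl group and the positive charge. O8 carries the negative charge, and C4 is a methylene end. On the other molecule, C5 carries the methyl group and C9 carries the formyl group. C4 bonds to C9 and O8 bonds to C5, so a ring of five atoms closes. Two bonds form. C4-N3 drops to a single bond, and C9-C5 drops to a single bond as well.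

Now I retell the forecast. The forecaster reasoned that the aldehyde group would polarise the double bond of partner B. It reasoned that C9 would be the site most eager to bond to C4. It thought the methyl group on C5 would hinder the incoming O8. So the forecaster expected a short C4-C9 and a long O8-C5 at the transition state. The forecaster argued that trading two pi bonds for two sigma bonds and a ring should make the step strongly exothermic. It concluded that the transition state should be early. It thought the phenyl group on N3 would slightly lower the reactivity of partner A. It thought the unsubstituted methylene end would keep partner A open to attack. The forecaster judged the barrier above the complex from these points.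

I turn to the calculation. The saddle point is exo, with the formyl group s-trans to the reacting C9-C5 double bond, and it has a single imaginary frequency of 363i cm-1. The path has a single stage.

I start with the carbon-carbon contact. The optimised structure has C4-C9 at 2.25 Å at the transition state. The forecast of 2.17 Å for C4-C9 was 0.08 Å too short, which counts as a hit.

Now I go to the oxygen end. At the saddle point I find O8-C5 at 2.05 Å. The forecast of 2.38 Å for O8-C5 was 0.33 Å too long.

I want a scale for those two lengths. The finished ring gives C4-C9 at 1.54 Å at the product end of the path and O8-C5 at 1.45 Å.

I need a definition before going on. By bond order is meant the Wiberg bond order in the IAO basis, by charge the IAO charge, at B3LYP-D3(BJ)/def2-SVP.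

How far have the new bonds come? The bond order of C4-C9 at the transition state, 0.33, and that of O8-C5, 0.37, are about the same. In terms of progress, C4-C9 has made 34% of its change in bond order at the transition state. For the oxygen end, O8-C5 has made 40% of its change in bond order. The two forming bonds have made 37% of their change in bond order on average. The calculation also yields a synchronicity of 0.92 at the transition state. And the bonds already in place? I read a bond order of 1.38 for C4-N3 at the transition state, a bond order of 1.42 for C9-C5 and a bond order of 1.18 for N3-O8. The blind forecast that the transition state would be early holds: this is an early transition state.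

I check the motion at the saddle point. Along the path O8-C5 and C4-C9 change together. Of the stretching of the two forming bonds in the imaginary mode, C4-C9 makes up 60%.

Energies come next, and they need a convention. Here the level is PBE0-D3(BJ)/def2-TZVP//B3LYP-D3(BJ)/def2-SVP in the gas phase, energies are told in electronic energy and a barrier is measured from the complex of the two partners, save where something else is named.

What does it cost to bend the partners? The electronic distortion energy of partner B at B3LYP-D3(BJ)/def2-SVP in the gas phase, 9.6 kcal/mol, is smaller than that of partner A, 11.0 kcal/mol. Paid back between them is an electronic interaction energy of -18.3 kcal/mol between the two distorted partners at the transition state at B3LYP-D3(BJ)/def2-SVP in the gas phase.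

I look at the orbitals of the partners. The gap from the HOMO of partner B to the LUMO of partner A at B3LYP-D3(BJ)/def2-SVP, 5.4 eV, is larger than the gap from the HOMO of partner A to the LUMO of partner B at B3LYP-D3(BJ)/def2-SVP, 4.5 eV.

Then I compare the two ends of the path. The step comes with a reaction energy that comes to -25.4 kcal/mol between the minima at the two ends of the path, in electronic energy at PBE0-D3(BJ)/def2-TZVP//B3LYP-D3(BJ)/def2-SVP in the gas phase.

One question remains: how high is the barrier? Keeping the structures of the saddle point and of the minima on both sides as B3LYP-D3(BJ)/def2-SVP gave them, the barrier in electronic energy above the complex of the two partners in the gas phase is 13.4 kcal/mol at B3LYP-D3(BJ)/def2-SVP, 15.2 kcal/mol at B3LYP-D3(BJ)/def2-TZVP, 16.1 kcal/mol at ωB97M-V/def2-TZVP, 15.3 kcal/mol at ωB97X-D/def2-SVP and 12.7 kcal/mol at PBE0-D3(BJ)/def2-TZVP. The blind forecast of 13.0 kcal/mol for the barrier in electronic energy above the complex of the two partners at PBE0-D3(BJ)/def2-TZVP//B3LYP-D3(BJ)/def2-SVP in the gas phase was 0.3 kcal/mol too high, which counts as a hit.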